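`CC(C)[C:5]([O:2][CH2:8][CH:9]=[CH2:3])=[CH2:6]`

Two bonds carry the step: C6-C3 forms and O2-C8 breaks. In `CC(C)[C:5]([O:2][CH2:8][CH:9]=[CH2:3])=[CH2:6]` the oxygen O2 links the vinylic carbon C5 to the allylic methylene C8, and the two terminal methylene carbons, C6 and C3, stand at the ends of the chain C6, C5, O2, C8, C9, C3.

What happens to the bonds in between? C5-O2 rises to a double bond and C6-C5 drops to a single bond, which turns the enol ether into a ketone. C8-C9 rises to a double bond and C9-C3 drops to a single bond, which moves the alkene along the allyl unit. The product is `CC(C)[C:5](=[O:2])[CH2:6][CH2:3][CH:9]=[CH2:8]`, with the isopropyl group still on C5.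

What does the saddle point look like? There the reacting atoms form a ring of six atoms, in a chair shape. This saddle point and the minima on both sides of it were optimised at B3LYP-D3(BJ)/def2-SVP in the gas phase; every other level named below is a single point on those geometries.

How high is the barrier, and how does the number depend on the level at which it is evaluated? A convention comes before any answer: energies are given in electronic energy at B3LYP-D3(BJ)/def2-SVP in the gas phase, unless something else is named, and a barrier is counted from the reactant at its lowest located minimum.

What does the change of basis set alone do? In the calculation, going from B3LYP-D3(BJ)/def2-SVP to B3LYP-D3(BJ)/def2-TZVP//B3LYP-D3(BJ)/def2-SVP, in electronic energy in the gas phase, lowers the barrier, counted from the reactant at its lowest located minimum, by 1.1 kcal/mol.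

What does the second of the other levels do? Here going from B3LYP-D3(BJ)/def2-SVP to M06-2X/def2-TZVP//B3LYP-D3(BJ)/def2-SVP, in electronic energy in the gas phase, raises the barrier, counted from the reactant at its lowest located minimum, by 5.7 kcal/mol.

And the third of them? For it, going from B3LYP-D3(BJ)/def2-SVP to ωB97X-D/6-311+G(d,p)//B3LYP-D3(BJ)/def2-SVP, in electronic energy in the gas phase, raises the barrier, counted from the reactant at its lowest located minimum, by 4.1 kcal/mol.

Which barriers stand behind these shifts? At the geometry's own level the computed climb is a 27.9 kcal/mol barrier in electronic energy above the reactant at its lowest located minimum at B3LYP-D3(BJ)/def2-SVP in the gas phase. The same functional with the other basis set yields a 26.8 kcal/mol barrier in electronic energy above the reactant at its lowest located minimum at B3LYP-D3(BJ)/def2-TZVP//B3LYP-D3(BJ)/def2-SVP in the gas phase. Next in the order of levels comes a 33.6 kcal/mol barrier in electronic energy above the reactant at its lowest located minimum at M06-2X/def2-TZVP//B3LYP-D3(BJ)/def2-SVP in the gas phase. The remaining single point has a 32.1 kcal/mol barrier in electronic energy above the reactant at its lowest located minimum at ωB97X-D/6-311+G(d,p)//B3LYP-D3(BJ)/def2-SVP in the gas phase.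

How does the ketone stand against the enol ether in energy? The optimisation level finds a reaction energy of -20.2 kcal/mol in electronic energy between the separate, relaxed molecules of the two sides at B3LYP-D3(BJ)/def2-SVP in the gas phase. With the other basis set the result is a reaction energy of -19.7 kcal/mol in electronic energy between the separate, relaxed molecules of the two sides at B3LYP-D3(BJ)/def2-TZVP//B3LYP-D3(BJ)/def2-SVP in the gas phase. The next level has a reaction energy of -18.4 kcal/mol in electronic energy between the separate, relaxed molecules of the two sides at M06-2X/def2-TZVP//B3LYP-D3(BJ)/def2-SVP in the gas phase. For the remaining one the value is a reaction energy of -22.5 kcal/mol in electronic energy between the separate, relaxed molecules of the two sides at ωB97X-D/6-311+G(d,p)//B3LYP-D3(BJ)/def2-SVP in the gas phase.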